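In `c1ccc([C:1]#[N+:7][CH2-:9])cc1.Fc1ccc([C:3]#[CH:8])cc1>>Fc1ccc([C:3]2=[CH:8][CH2:9][N:7]=[C:1]2c2ccccc2)cc1`, two bonds have to be made, C1-C3 and C9-C8, and none has to be broken outright; C3-C8 is drawn triple on the left and double on the right, and the carbon-nitrogen triple bond is likewise drawn double on the right. As drawn, from left to right, this step is a 1,3-dipolar cycloaddition of a nitrile ylide to an alkyne. The ylide is `[CH2-:9][N+:7]#[C:1]c1ccccc1`, a chain of three atoms. C1 carries a phenyl group and is triply bonded to N7, which bears the formal positive charge. N7 is singly bonded to C9, a methylene carbon with two hydrogens and the formal negative charge. The alkyne is `[CH:8]#[C:3]c1ccc(F)cc1`, with a triple bond at the end of the chain. Its inner carbon C3 carries a para-fluorophenyl group, and its terminal carbon C8 carries one hydrogen. The drawing fixes one orientation of the two partners: the two aryl-bearing carbons C1 and C3 become neighbours, and so do the methylene carbon C9 and the hydrogen-bearing C8. New in the product `Fc1ccc([C:3]2=[CH:8][CH2:9][N:7]=[C:1]2c2ccccc2)cc1` is a five-membered ring of C1, C3, C8, C9 and N7, which carries no formal charges. C1 and C3 now stand side by side in the ring with their aryl groups, C8 is a ring carbon with one hydrogen, and C9 is a ring methylene between C8 and N7. Both barriers are electronic energies in the gas phase, counted from the separated molecules, on geometries from B3LYP-D3(BJ)/def2-SVP. This step's barrier is 3.2 kcal/mol at B3LYP-D3(BJ)/def2-SVP and 4.9 kcal/mol at B3LYP-D3(BJ)/def2-TZVP: it moves by +1.7 kcal/mol. Eight of ten of the 415 steps of its class computed alike show a move between +1.3 kcal/mol and +2.2 kcal/mol, with a median of +1.6 kcal/mol: this step lies inside that span. What carries over to a next step computed alike is the barrier at B3LYP-D3(BJ)/def2-SVP plus the class's median, with an allowance of 0.6 kcal/mol, as an estimate of the barrier at B3LYP-D3(BJ)/def2-TZVP: in the class itself that held for eight of ten or more of the steps. Taken as it is, this step's barrier at B3LYP-D3(BJ)/def2-SVP misses the one at B3LYP-D3(BJ)/def2-TZVP by 1.7 kcal/mol; with the median added it reads 4.8 kcal/mol and misses by 0.1 kcal/mol: within the allowance. The 415 steps counted include this step.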